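`Clc1ccc([C+]([CH:1]=[CH2:2])[CH:9]=[CH2:5])cc1>>Clc1ccc(C2=[CH:9][CH2:5][CH2:2][CH+:1]2)cc1`

`CC(C)(C)[C+]([CH:1]=[CH2:2])[CH:9]=[CH2:5]>>CC(C)(C)C1=[CH:9][CH2:5][CH2:2][CH+:1]1`

The two reactions drawn here belong to one class: read from left to right, each is a 4 pi electrocyclic ring closure of a pentadienyl cation.

The two structures differ in one group: the 4-chlorophenyl member carries a benzene ring with a chlorine atom para to its point of attachment, and the tert-butyl member carries, in that same position, a quaternary carbon with three methyl groups. In each reactant this group is bonded to an unlabelled central carbon, which bears the formal positive charge. That carbon also holds two vinyl arms: C1 is joined to it and carries the methylene end C2, and C9 is joined to it and carries the methylene end C5. The drawn change is the same in both reactions. The new bond C2-C5 forms between the two methylene ends, and no bond breaks. C2-C1 drops to a single bond, and C9-C5 drops to a single bond. In the product the central carbon is double-bonded to C9, and the formal positive charge stands on C1. The changed group stays on the central carbon, two bonds away from each of C2 and C5. Each product holds a five-membered ring of carbon atoms, with the changed group as its only substituent.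

For either member a barrier is the height above the reactant at its lowest located minimum; two barriers that lie 1.0 kcal/mol or less apart count as too close to call; no structure is optimised anew for either level: the geometries are those of B3LYP-D3(BJ)/def2-SVP; all barriers here are electronic energies in the gas phase. The barriers at B3LYP-D3(BJ)/def2-SVP are 15.1 kcal/mol for the 4-chlorophenyl member and 7.8 kcal/mol for the tert-butyl member; the gap is 7.3 kcal/mol, and the lower barrier is the tert-butyl member's. At B3LYP-D3(BJ)/def2-TZVP, the 4-chlorophenyl member has a barrier of 15.2 kcal/mol and the tert-butyl member one of 8.0 kcal/mol, a gap of 7.2 kcal/mol with the tert-butyl member as the lower. Going from B3LYP-D3(BJ)/def2-SVP to B3LYP-D3(BJ)/def2-TZVP, the barrier of the 4-chlorophenyl member moves by +0.1 kcal/mol, that of the tert-butyl member by +0.2 kcal/mol; the gap between the two, counted as the tert-butyl member's barrier less the 4-chlorophenyl member's, changes from -7.3 kcal/mol to -7.2 kcal/mol, by 0.1 kcal/mol. With 44 pairs of 31 reactions of this class counted, a single barrier moves by a median of 0.3 kcal/mol, the gap of a pair by a median of 0.5 kcal/mol, signs left aside; eight of ten gaps stay within 0.8 kcal/mol; the order that is called at B3LYP-D3(BJ)/def2-SVP, in 39 pairs, stands at B3LYP-D3(BJ)/def2-TZVP in 37, is turned round in none and is too close to call in 2; this pair is one of those counted. Where a further pair of the class comes in, the gap at B3LYP-D3(BJ)/def2-TZVP is usually found within 0.8 kcal/mol of the gap at B3LYP-D3(BJ)/def2-SVP; a barrier's own median move, 0.3 kcal/mol, does not exceed a gap's 0.5 kcal/mol; the 0.8 kcal/mol comes from the spread of the gaps' moves and says nothing of the error of either level. Worked on this pair: a move of 0.1 kcal/mol, within the allowance of 0.8 kcal/mol; the pair's order holds: the tert-butyl member has the lower barrier at B3LYP-D3(BJ)/def2-SVP and at B3LYP-D3(BJ)/def2-TZVP.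

How often such an estimate holds was counted on some computed cases of the class; for further cases it may hold less often.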